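What sits on the reacting atoms can be read from the drawing: `N[CH:8]=[O:1].N/[CH:4]=[CH:2]/O>>N[C@H:8]1[O:1][C@H:4](N)[CH:2]1O`. The class of this step gathers steps that start from two molecules, drawn from a public data set and recomputed at one level, in each of which, as here, a carbon-carbon bond forms, a carbon-oxygen bond forms, a carbon-carbon double bond becomes a single bond and a carbon-oxygen double bond becomes a single bond. The sorting looks at the changing bonds and at which of them share an atom, at nothing beyond in the molecules; the members hold up to 10 non-hydrogen atoms.

Which molecules meet? One is formamide, `N[CH:8]=[O:1]`. Its carbon C8 carries an amino group and one hydrogen, and it is doubly bonded to O1. The other, `N/[CH:4]=[CH:2]/O`, is a chain of two carbons joined by the double bond C2-C4. C4 carries an amino group and one hydrogen, C2 a hydroxyl group and one hydrogen, and the amino and hydroxyl groups stand trans across that double bond as drawn.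

Which atoms become linked? The new bond C8-C2 joins the formamide carbon to the carbon that bears the hydroxyl group. The new bond O1-C4 joins the formamide oxygen to the carbon that bears the amino group.

What becomes of the two double bonds? C2-C4 drops to a single bond, and C8-O1 drops to a single bond.

What is new in the product? `N[C@H:8]1[O:1][C@H:4](N)[CH:2]1O` is an oxetane, with a ring of four atoms that holds O1. C8 and C4, the two carbons bonded to O1, each bear an amino group and one hydrogen, and C2, the ring carbon between them, bears the hydroxyl group and one hydrogen. The drawing gives C8 and C4 a defined configuration.

In this class two molecules meet at the saddle point; level, geometries and harmonic frequencies: B3LYP-D3(BJ)/def2-SVP; ideal gases, 298.15 K, 1 atm each; barriers count from the separated molecules. A free energy of activation holds more than the electronic barrier: the changes in zero-point energy and thermal enthalpy, and the entropy change times minus the temperature. For this step the calculation gives 44.2 kcal/mol in electronic energy and 58.1 kcal/mol in free energy: its correction is +13.9 kcal/mol. Two molecules become one unit at the saddle point, so free motion turns into vibration: the entropy term alone comes to +13.5 kcal/mol.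

181 of this class's steps give a median correction of +13.7 kcal/mol; their middle four fifths span +12.1 kcal/mol to +15.3 kcal/mol; the step told here lies inside that range. For a further step of the class: its electronic barrier plus 13.7 kcal/mol, margin 1.6 kcal/mol: enough in at least four of five counted steps. Here: 44.2 kcal/mol plus 13.7 kcal/mol makes 57.9 kcal/mol, against 58.1 kcal/mol computed: 0.2 kcal/mol apart, inside the margin.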